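On seeing `[C-:9]#[O+:5]` beside the amidine `[H]/N=[C:6](/C)[N:8](C)C`, the forecaster thought at once of an insertion with nothing to assist it. The drawn structures fix what has to change between reactants and product `[H]/N=[C:6](/C)[C:9](=[O:5])[N:8](C)C`. C9-C6 forms, N8-C9 forms, and N8-C6 breaks. The reacting atoms C6, N8 and C9 make a ring of three atoms at the transition state.

The forecaster reasoned that no metal or catalyst would ease the step. It reasoned that the lone pair on N8 would be conjugated with the imine, so that the bond to be cut should carry some double-bond character. That conjugation, the forecaster argued, would have to be given up before the bond could open. The forecaster judged carbon monoxide to be a stable and unreactive partner, and it expected a weak donor and a weak acceptor in one molecule. From these points a very high barrier was expected.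

For the geometry, the forecaster pictured the amino group as migrating from C6 to C9. It thought that C6 could engage C9 through its pi system, and that this bond should be substantially formed at the saddle point. N8 was expected to bridge, with its new bond to C9 still long. The forecaster assumed an energy change close to neutral, and with one forming bond advanced and the other less so it judged that the transition state would be central.

The saddle point and the energies are the RGD1 data set's: electronic energies at B3LYP-D3/TZVP in the gas phase, each side as the set optimised it, each molecule on its own. The set assigned the saddle point to this reaction with a trained classifier and reports no path followed from it at a DFT level. Bond orders (Wiberg, IAO basis) and IAO charges are ours, at B3LYP-D3(BJ)/def2-SVP on the set's geometries.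

The three-atom ring comes into view in the optimised saddle point, which has C9-C6 measuring 1.65 Å at the transition state. On this carbon-carbon contact, the forecast of 1.75 Å for C9-C6 was 0.10 Å too long, which counts as a hit. The second new bond is found with N8-C9 measuring 1.78 Å. The forecast of 1.95 Å for N8-C9 was 0.17 Å too long. The bond that breaks can be set beside it: N8-C9 at the transition state, 1.78 Å, is longer than N8-C6, 1.72 Å.

The bond orders describe the same picture in another currency: the bond order of N8-C9 at the transition state, 0.58, is smaller than that of C9-C6, 0.69. Expressed as shares of the change between reactant and product, C9-C6 stands at 75% of its change in bond order at the transition state, and N8-C9 stands at 47% of its change in bond order. For the breaking bond, N8-C6 stands at 47% of its change in bond order. Averaged, the three forming and breaking bonds have made 56% of their change in bond order on average. As to where the saddle point lies between the two sides, the blind forecast that the transition state would be central holds: the transition state is central.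

The energies remain. The calculation assigns the step a reaction energy of -13.1 kcal/mol. At this level, that is more downhill than the near-neutral energy change the forecaster assumed. The back reaction has a reverse barrier above the product that comes to 77.0 kcal/mol. In the forward direction the saddle point stands at a barrier of 63.8 kcal/mol above the separate reactants. Here the blind forecast of 86.0 kcal/mol for the barrier was 22.2 kcal/mol too high.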